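The starting structure `COc1ccccc1[C:5]1=[CH:4][C@@H:7](C)[C:6](=[O:2])[CH2:8]1` is a five-membered ring holding a ketone and one ring double bond. A methoxyphenyl group sits on C5, and C5 is doubly bonded to C4, which carries a hydrogen. A methyl group and a hydrogen sit on C7. The carbonyl carbon C6, with its oxygen O2, stands between C7 and the methylene carbon C8. The second starting structure, `COc1ccccc1[C:5]1=[CH:4][C@H:7](C)[C:6](=[O:2])[CH2:8]1`, has the same atoms and differs in the handedness drawn at C7 alone. These structures are mirror images, and either enantiomer can take either path described below.

Which bonds change? On both paths C7-C6 breaks and C8-C6 breaks. Carbon monoxide leaves with C6 and O2, and C6-O2 rises to a triple bond. The remaining four carbons C8, C5, C4 and C7 form an open chain, in which C7-C4 rises to a double bond, C5-C8 rises to a double bond and C4-C5 drops to a single bond. For the Z-alkene path the whole change reads `COc1ccccc1[C:5]1=[CH:4][C@@H:7](C)[C:6](=[O:2])[CH2:8]1>>COc1ccccc1[C:5](/[CH:4]=[CH:7]\C)=[CH2:8].[C-:6]#[O+:2]`.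

What separates the two paths, if the bonds are the same? Their names do: they differ in the geometry of the new double bond at C7. The Z-alkene path ends in `C=C(/C=C\C)c1ccccc1OC`, the E-alkene path ends in `C=C(/C=C/C)c1ccccc1OC`, and each also gives `[C-]#[O+]`.

How might the structures decide between the two? The forecaster pictured C7 and C8 rotating as the ring opens. The methyl group on C7 would swing either outward, which would give the E-alkene, or inward, which would give the Z-alkene. The forecaster mistakenly reasoned that the inward swing, which in fact leads toward the C8 methylene, would push the methyl group against the hydrogen on C4 and the aryl group on C5. On that premise, the forecaster argued that the outward swing would avoid this contact. On the same mistaken premise, the forecaster judged that the methoxyphenyl group would make the inward pocket tighter still, though that group points away from the pocket. The forecaster expected that the E-alkene path would have the lower barrier, and it guessed a definite size for the gap between the two barriers.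

How high are the barriers? Energies are given in electronic energy at ωB97M-V/def2-TZVP//B3LYP-D3(BJ)/def2-SVP in the gas phase, unless something else is named, and a barrier is counted from the reactant at its lowest located minimum. The blind forecast that the E-alkene path would have the lower barrier holds: the barrier in electronic energy above the reactant at its lowest located minimum at ωB97M-V/def2-TZVP//B3LYP-D3(BJ)/def2-SVP in the gas phase on the Z-alkene path, 61.2 kcal/mol, is higher than that on the E-alkene path, 55.8 kcal/mol. On the size of the gap, the blind forecast of 3.0 kcal/mol for the gap by which the E-alkene path would lie below the other, both barriers taken in electronic energy above the reactant at its lowest located minimum at ωB97M-V/def2-TZVP//B3LYP-D3(BJ)/def2-SVP in the gas phase, came out 2.4 kcal/mol too small.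

What does the calculation say of the pair? The E-alkene path is favoured over the Z-alkene path, of the paths computed, and the barrier in electronic energy above the reactant at its lowest located minimum at ωB97M-V/def2-TZVP//B3LYP-D3(BJ)/def2-SVP in the gas phase of the Z-alkene path lies 5.4 kcal/mol above that of the E-alkene path.

Now the transition states themselves. The bond orders are of Wiberg's kind, in the IAO basis, at B3LYP-D3(BJ)/def2-SVP. On the Z-alkene path, C7-C6 has covered 59% of the way to its product bond order at the Z-alkene transition state, and C8-C6 has covered 59% of the way to its product bond order. At the Z-alkene transition state, C8-C6 and C7-C6 are about equally far along. On the E-alkene path, C7-C6 has covered 64% of the way to its product bond order at the E-alkene transition state, and C8-C6 has covered 50% of the way to its product bond order.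

What sets the two saddle points apart? The synchronicity at the Z-alkene transition state, 1.00, is larger than that at the E-alkene transition state, 0.88. For the bond to the methylene carbon, the share of its change in bond order that C8-C6 has made at the Z-alkene transition state, 59%, is larger than that at the E-alkene transition state, 50%. Over the pair of breaking bonds, the mean share of their change in bond order that the two breaking bonds have made at the E-alkene transition state, 57%, and that at the Z-alkene transition state, 59%, are about the same. As for the place of the saddle point along each path, the transition state is central in both paths.

What of the two products, each set against its reactant? The reaction energy in electronic energy between the separate, relaxed molecules of the two sides at ωB97M-V/def2-TZVP//B3LYP-D3(BJ)/def2-SVP in the gas phase on the E-alkene path, 24.8 kcal/mol, is lower than that on the Z-alkene path, 27.4 kcal/mol.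

The same two barriers can also be read at the level of the geometries. The barrier in electronic energy above the reactant at its lowest located minimum at B3LYP-D3(BJ)/def2-SVP in the gas phase on the E-alkene path, 54.1 kcal/mol, is lower than that on the Z-alkene path, 59.3 kcal/mol.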